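The forecaster could see the drawn structures, the bonds that change, the level and the medium; it could see no number of the calculation. The step as drawn runs: `N#CC[C:5]1=[CH:7][C@H:2](c2ccccc2)[S:9](=O)(=O)[CH2:1]1>>N#CC[C:5](/[CH:7]=[CH:2]/c1ccccc1)=[CH2:1].O=[S:9]=O`.

The step drawn here, read from left to right, is a cheletropic loss of sulfur dioxide from a 3-sulfolene to a diene.

What do the structures show? The ring of the reactant has five atoms: S9, C1, C5, C7 and C2. S9 carries two oxygens and is bonded to C1, a methylene carbon, and to C2, which bears the phenyl group. C5 bears the cyanomethyl group and is double-bonded to C7. C2-S9 and C1-S9 break, and sulfur dioxide leaves. In the carbon chain that stays behind, C7-C5 drops to a single bond, while C2-C7 and C5-C1 each rise to a double bond.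

How long should the two breaking bonds be at the transition state? The forecaster reasoned from the phenyl group on C2. It thought that radical or cationic character developing at C2 would be stabilised by conjugation with the phenyl ring. It expected C2-S9 to be stretched further at the transition state than the bond to the plain methylene carbon C1. The forecaster pictured both bonds stretched past a normal single bond, with the fragments still unseparated.

How high should the barrier be? The forecaster argued that thermal loss of sulfur dioxide from such rings needed strong heating. It reasoned that benzylic assistance from the phenyl group would lower the barrier somewhat. The cyanomethyl group on C5 was thought to be too remote to do much to it.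

Where should the transition state stand along the way? The forecaster reasoned that the forward step would cost energy and that the bond extensions would stay moderate. It concluded that the transition state would stand roughly midway along the coordinate.

Now the calculation, and the energies of the step. For all that is to come, the level is ωB97M-V/def2-TZVP//B3LYP-D3(BJ)/def2-SVP in the gas phase and the energies are given in electronic energy, unless something else is named; a barrier is counted from the minimum at the reactant end of the path. What does the whole step cost? The calculation arrives at a reaction energy in electronic energy between the minima at the two ends of the path at ωB97M-V/def2-TZVP//B3LYP-D3(BJ)/def2-SVP in the gas phase that comes to 10.9 kcal/mol.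

What does a surrounding medium do to the barrier? Going from the gas phase to the SMD (solvation model based on density) continuum model of acetonitrile at B3LYP-D3(BJ)/def2-SVP, in electronic energy, moves the barrier, counted from the reactant at its lowest located minimum, by 0.8 kcal/mol, which counts as about the same. Going from the gas phase to the SMD (solvation model based on density) continuum model of toluene at B3LYP-D3(BJ)/def2-SVP, in electronic energy, moves the barrier, counted from the reactant at its lowest located minimum, by 0.2 kcal/mol, which counts as about the same.

And how high is the barrier itself, level by level? Keeping the structures of the saddle point and of the minima on both sides as B3LYP-D3(BJ)/def2-SVP gave them, the barrier in electronic energy above the minimum at the reactant end of the path in the gas phase is 15.5 kcal/mol at B3LYP-D3(BJ)/def2-SVP, 16.0 kcal/mol at B3LYP/6-31G(d), 26.7 kcal/mol at M06-2X/def2-TZVP, 24.4 kcal/mol at ωB97X-D/6-311+G(d,p) and 29.1 kcal/mol at ωB97M-V/def2-TZVP. The blind forecast of 32.0 kcal/mol for the barrier in electronic energy above the minimum at the reactant end of the path at ωB97M-V/def2-TZVP//B3LYP-D3(BJ)/def2-SVP in the gas phase came out 2.9 kcal/mol too high.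

The next question is the geometry of the two carbon-sulfur bonds. Take the bond to the carbon that bears the phenyl group: the optimised structures have C2-S9 at 1.88 Å at the reactant end of the path and C2-S9 at 2.48 Å at the transition state. The forecast of 2.55 Å for C2-S9 came out 0.07 Å too long, which counts as a hit.

The bond to the methylene carbon appears with C1-S9 at 1.84 Å at the reactant end of the path and C1-S9 at 2.09 Å at the transition state. The forecast of 2.30 Å for C1-S9 came out 0.21 Å too long.

What kind of point is this structure, and what moves in it? The saddle point has a single imaginary frequency of 206i cm-1. Of the stretching of the two breaking bonds in the imaginary mode, C2-S9 makes up 40%. The path has a single stage.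

How far has the electronic change come at that point? The bond orders are of Wiberg's kind, in the IAO basis and the charges are IAO charges, at B3LYP-D3(BJ)/def2-SVP. The sulfur atom appears as S9 with a charge of 1.89 e at the reactant end of the path and S9 with a charge of 1.53 e at the transition state. The two breaking bonds carry a C2-S9 bond order of 0.26 and a C1-S9 bond order of 0.49. The carbon chain carries a C2-C7 bond order of 1.33, a C5-C1 bond order of 1.24 and a C7-C5 bond order of 1.52.

Bond by bond, C2-S9 has covered 63% of the way to its product bond order. For the other bond, C1-S9 has covered 36% of the way to its product bond order. The pair has a synchronicity of 0.74 at the transition state. On average the two breaking bonds stand at 50% of their change in bond order at the transition state. The blind forecast that the transition state would be central holds: the transition state is central.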